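The reactant `[H]/N=[C:8]1\O[CH:5]1[C:1](=[CH2:9])C` contains a three-membered ring made of C8, C5 and an oxygen atom. C8 carries an exocyclic imine nitrogen. C5 carries one hydrogen and the carbon C1, and C1 bears a methyl group and a double bond to the methylene end C9. The partner is the hydrogen molecule `[H][H]`, whose atoms are Ha and Hb. The product `[H]/N=[CH:8]\O[CH:5]=[C:1](C)[CH3:9]` is an open chain in which the oxygen atom links C8 and C5. Comparing the drawn structures shows what must happen. The bonds C8-Ha and C9-Hb form. The bonds Ha-Hb and C5-C8 break. C9-C1 drops to a single bond, and C1-C5 rises to a double bond. The reacting atoms C8, Ha, Hb, C9, C1 and C5 make up a ring of six atoms at the transition state.

From the structures alone, the forecaster reasoned that splitting the hydrogen molecule should be costly, since its bond was thought to be strong and nonpolar. The forecaster argued that the ring bond of the small ring should be weak and that the neighbouring isopropenyl group could spread whatever character develops on C5 toward C9. It reasoned that opening the ring should supply a driving force that would offset part of that cost, and the barrier was guessed on this balance. The forecaster expected the ring bond to stretch at the outset, with the hydrogen molecule expected to engage only once the ring had largely opened. The path would then run through one transition state but in two stages, ring opening and then hydrogen delivery. The transition state should accordingly lie late, with the ring bond expected to be essentially gone there.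

Two conventions come before the numbers: energies are given in electronic energy at B3LYP-D3(BJ)/def2-SVP in the gas phase, unless something else is named, and a barrier is counted from the complex of the two partners. In addition, by bond order is meant the Wiberg bond order in the IAO basis, by charge the IAO charge.

The place to look on the way up is the six-membered array, with the two carbon-hydrogen contacts on one side and the ring bond on the other: 24% into the stretch of the path in which the bonds change, the electronic energy at B3LYP-D3(BJ)/def2-SVP in the gas phase stands at 36.1 kcal/mol above the complex of the two partners; C8-Ha is 1.69 Å long (bond order 0.15), C9-Hb is 1.78 Å long (0.12), Ha-Hb is 0.79 Å long (0.77), C5-C8 is 1.56 Å long (0.84). The top of the profile comes next. The calculation gives a barrier of 42.9 kcal/mol in electronic energy above the complex of the two partners at B3LYP-D3(BJ)/def2-SVP in the gas phase. Single-point refinement on the same geometry yields a barrier of 49.8 kcal/mol in electronic energy above the complex of the two partners at ωB97M-V/def2-TZVP//B3LYP-D3(BJ)/def2-SVP in the gas phase. As for the height, the blind forecast of 42.0 kcal/mol for the barrier in electronic energy above the complex of the two partners at B3LYP-D3(BJ)/def2-SVP in the gas phase came out 0.9 kcal/mol too low, which counts as a hit. The location of the summit is the next question: the transition state lies at 41% of the stretch of the path in which the bonds change. The blind forecast that the transition state would be late does not hold: judged by how far the bond changes have come, the transition state is early.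

Beyond the summit the same four bonds are worth reading again, this time with an eye on the hydrogen molecule and on what remains of the small ring: 52% into the stretch of the path in which the bonds change, the electronic energy at B3LYP-D3(BJ)/def2-SVP in the gas phase stands at 36.7 kcal/mol above the complex of the two partners; C8-Ha is 1.31 Å long (bond order 0.63), C9-Hb is 1.40 Å long (0.60), Ha-Hb is 1.13 Å long (0.24), C5-C8 is 1.65 Å long (0.54). Even here, the ring bond C5-C8 is more intact than the forecaster guessed it would be at the transition state. For the two new bonds to hydrogen, along the path C8-Ha and C9-Hb change together. Regarding the sequence of ring opening and hydrogen delivery to C8, the blind forecast that C5-C8 would change before C8-Ha along the path is one that the numbers lean against: beyond the summit they put C8-Ha ahead, though not by enough on every measure for a firm call. On the overall form of the profile, the forecast that the path would run in two stages does not hold: the path runs in one stage.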